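`CC(=O)[CH:9]=[N+:2]=[N-:1].COC(=O)C[C:4](C)=[CH2:5]`

What is meant by the barrier of this step, when one and the same saddle point can be quoted as several different numbers?

The ring in which the bonds change holds five atoms: C9, N2 and N1 of the diazo compound, and C4 and C5 of the alkene. The reaction as drawn is `CC(=O)[CH:9]=[N+:2]=[N-:1].COC(=O)C[C:4](C)=[CH2:5]>>COC(=O)C[C@@:4]1(C)[C@H:9](C(C)=O)[N:2]=[N:1][CH2:5]1`. C9 carries an acetyl group and a hydrogen. C4 carries a methyl group and a methylene link to the ester group, and C5 is the methylene end of the alkene. Two bonds form, C9-C4 and N1-C5. C9-N2 drops to a single bond, and C4-C5 drops to a single bond. The step drawn here, read from left to right, is a 1,3-dipolar cycloaddition of a diazo compound to an alkene.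

Two questions are open. Which kind of energy stands behind a quoted barrier, and from which zero is it counted?

Unless something else is named, barriers are counted from the separated molecules and given in electronic energy, in the gas phase, at ωB97M-V/def2-TZVP//B3LYP-D3(BJ)/def2-SVP. On this footing the step has a 19.8 kcal/mol barrier at ωB97M-V/def2-TZVP//B3LYP-D3(BJ)/def2-SVP in the gas phase, in electronic energy, above the separated molecules.

The kinds of energy now come in turn, and zero-point energy is the next one. With it, the step has a 21.5 kcal/mol barrier at ωB97M-V/def2-TZVP//B3LYP-D3(BJ)/def2-SVP in the gas phase, in electronic energy with zero-point energy, above the separated molecules.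

The enthalpy of activation is the difference in heat content between the transition state and the reactants, which adds the thermal motion of the molecules and the pressure-volume term to the energy with its zero-point part. For this step the calculation finds a 20.6 kcal/mol barrier at ωB97M-V/def2-TZVP//B3LYP-D3(BJ)/def2-SVP in the gas phase, in enthalpy, above the separated molecules. At B3LYP-D3(BJ)/def2-SVP in the gas phase, enthalpy in place of electronic energy moves the barrier, counted from the separated molecules, by 0.8 kcal/mol: the two values count as about the same.

Free energy is the next kind, and here the step has a 36.7 kcal/mol barrier at ωB97M-V/def2-TZVP//B3LYP-D3(BJ)/def2-SVP in the gas phase, in free energy (harmonic, 1 atm), above the separated molecules. The treatment of the low modes then enters, giving a 36.4 kcal/mol barrier at ωB97M-V/def2-TZVP//B3LYP-D3(BJ)/def2-SVP in the gas phase, in free energy (low modes after Grimme, 1 atm), above the separated molecules. The standard state is the remaining setting, and with it the step stands at a 34.5 kcal/mol barrier at ωB97M-V/def2-TZVP//B3LYP-D3(BJ)/def2-SVP in the gas phase, in free energy (low modes after Grimme, 1 M), above the separated molecules. At B3LYP-D3(BJ)/def2-SVP in the gas phase, free energy (low modes after Grimme, 1 M) in place of electronic energy raises the barrier, counted from the separated molecules, by 14.7 kcal/mol.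

How does the count change with its starting point? Two partners offer a second zero, and from it the step has a 28.1 kcal/mol barrier at ωB97M-V/def2-TZVP//B3LYP-D3(BJ)/def2-SVP in the gas phase, in electronic energy, above the complex of the two partners. The free energy on the same count appears as a 30.6 kcal/mol barrier at ωB97M-V/def2-TZVP//B3LYP-D3(BJ)/def2-SVP in the gas phase, in free energy (low modes after Grimme, 1 M), above the complex of the two partners. Counted from the complex of the two partners the barrier in electronic energy at B3LYP-D3(BJ)/def2-SVP in the gas phase is 12.0 kcal/mol higher than counted from the separated molecules. Keep basis-set superposition in mind: with a double-zeta basis, partners that sit close use each other's basis functions, so the complex and the saddle point both come out a few kcal/mol too low relative to the separated molecules.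

Where does the step lead? The closure of the ring gives the five-membered product with its nitrogen-nitrogen double bond. The step has a reaction energy of -23.0 kcal/mol at ωB97M-V/def2-TZVP//B3LYP-D3(BJ)/def2-SVP in the gas phase, in electronic energy, between the minima at the two ends of the path. The path shows a reaction energy of -14.2 kcal/mol at B3LYP-D3(BJ)/def2-SVP in the gas phase, in electronic energy, between the minima at the two ends of the path.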